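Two chlorines sit on the reacting carbon of one partner, and a hydrogen and a chain ending in a methyl ester sit on the two ends of the triple bond in the other. With the reacting atoms labelled, the whole reaction is `[Cl:2][C:8][Cl:5].COC(=O)CC[C:7]#[CH:3]>>COC(=O)CC[C:7]1=[CH:3][C@@:8]1([Cl:2])[Cl:5]`.

On the left stands dichlorocarbene: C8 carries Cl2 and Cl5 and nothing else, so it has two bonds and no formal charge. Next to it stands the alkyne. Its end carbon C3 carries one hydrogen. Its neighbour C7 carries the chain: two methylene groups in a row, then the ester group. So the two alkyne carbons are not alike as drawn: one has a hydrogen, the other a carbon substituent. The ester group stands two methylene groups away from C7, and nothing in the drawing joins it to C8. It comes out of the reaction as it went in, with the same atoms bonded in the same way.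

What has to happen can be read by comparing the two sides. C8 ends up bonded to four atoms: Cl2, Cl5, C3 and C7. C8-C3 forms, and C8-C7 forms as well, in the same step. C3-C7 drops to a double bond. Both chlorines stay on C8, the hydrogen stays on C3, and the chain stays on C7. No bond breaks. The product `COC(=O)CCC1=CC1(Cl)Cl` is a cyclopropene. It has a three-membered ring with a double bond inside it, and both chlorines sit on the one ring carbon outside that double bond.

The question now is how high the barrier of this step is.

Each number in a solvent rests on single points at the gas-phase geometries, in electronic energy at B3LYP-D3(BJ)/def2-SVP, and is set against the gas phase; the barrier is counted from the complex of the two partners; up to 0.5 kcal/mol counts as about the same.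

In the calculation, the step has a barrier of 1.3 kcal/mol in the gas phase.

For acetonitrile, the conductor-like model raises the barrier by 0.5 kcal/mol; SMD leaves it unchanged to the tenth of a kcal/mol: both count as about the same as in the gas phase.

For toluene, the conductor-like model raises the barrier by 0.2 kcal/mol; SMD lowers it by 0.3 kcal/mol: both count as about the same as in the gas phase.

Acetonitrile and toluene leave the barrier about where the other does, 0.3 kcal/mol apart, both in the conductor-like model.

By charge is meant the IAO charge.

As drawn, the labelled atoms are C3 and C7 of the triple bond, the carbene carbon C8 and its chlorines Cl2 and Cl5, and at them C8-C3 and C8-C7 form while C3-C7 drops to a double bond.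

The labelled atoms bear 0.15 e less charge, whatever its sign, at the transition state than at the reactant end of the path.

In every 100 steps computed alike whose labelled atoms bear over 0.10 e less charge, signs aside, at the transition state, acetonitrile in the conductor-like model lowers the barrier in 31, raises it in 33 and leaves it about the same in 36: this step belongs to the 36 with about the same barrier; in SMD acetonitrile leaves this step's barrier about the same.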